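Look at what sits on the reacting atoms in `CCC[C:10](=[C:3]=[O:7])[C:5](C)=[O:6].CO[C:9]#[CH:2]>>CCC[c:10]1[c:3](=[O:7])[c:9](OC)[cH:2][o:6][c:5]1C`. C3 is the ketene carbon, with O7 on one side and C10 on the other. C10 holds a propyl group and the acetyl carbon C5, and C5 carries a methyl group and the carbonyl oxygen O6. The alkyne has a methoxy group on C9 and a hydrogen on C2.

Two bonds form, O6-C2 and C3-C9. C3 links to the methoxy-bearing end of the alkyne, and the acetyl oxygen links to the hydrogen-bearing end. In the drawn product O6-C5 and C3-C10 drop to single bonds, C2-C9 drops to a double bond and C5-C10 rises to a double bond. The product as drawn has a six-membered ring with one oxygen in it. The methyl and propyl groups sit on neighbouring ring carbons, and the methoxy group sits on the carbon next to the ring carbonyl. The step drawn here, read from left to right, is a [4+2] cycloaddition of an alpha-oxoketene with an alkyne to a 4H-pyran-4-one.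

When planning a reaction, I want one number from all this: how high is the climb? Counted from where? And how far does that number move when the method changes and the atoms stay in place?

Unless the sentence names something else, read every energy as electronic energy at ωB97M-V/def2-TZVP on geometries from B3LYP-D3(BJ)/def2-SVP in the gas phase and every barrier as measured from the separated molecules. On that basis the calculation finds a 27.2 kcal/mol barrier at ωB97M-V/def2-TZVP//B3LYP-D3(BJ)/def2-SVP in the gas phase, in electronic energy, above the separated molecules for this step.

The reactant end of the path is a complex of the two partners, and that minimum is a second place to start the count. From there the climb comes out as a 30.8 kcal/mol barrier at ωB97M-V/def2-TZVP//B3LYP-D3(BJ)/def2-SVP in the gas phase, in electronic energy, above the complex of the two partners. How far apart do the two zeros lie? Counted from the complex of the two partners the barrier in electronic energy at B3LYP-D3(BJ)/def2-SVP in the gas phase is 4.2 kcal/mol higher than counted from the separated molecules. Keep basis-set superposition in mind: with a double-zeta basis, partners that sit close use each other's basis functions, so the complex and the saddle point both come out a few kcal/mol too low relative to the separated molecules.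

Now hold the structures fixed and change only the method. One set of structures, the saddle point and the minima on both sides as optimised at B3LYP-D3(BJ)/def2-SVP, gives a barrier in electronic energy above the separated molecules in the gas phase of 19.7 kcal/mol at B3LYP-D3(BJ)/def2-SVP, 18.2 kcal/mol at B3LYP-D3(BJ)/6-31G(d), 24.4 kcal/mol at B3LYP-D3(BJ)/def2-TZVP, 24.1 kcal/mol at M06-2X/6-31G(d) and 27.2 kcal/mol at ωB97M-V/def2-TZVP.

Each method can also be set against the level that produced the geometries, one at a time. From B3LYP-D3(BJ)/def2-SVP to B3LYP-D3(BJ)/6-31G(d)//B3LYP-D3(BJ)/def2-SVP the barrier, counted from the separated molecules, falls by 1.5 kcal/mol; both barriers are in electronic energy in the gas phase. Against the same reference, from B3LYP-D3(BJ)/def2-SVP to B3LYP-D3(BJ)/def2-TZVP//B3LYP-D3(BJ)/def2-SVP the barrier, counted from the separated molecules, rises by 4.7 kcal/mol; both barriers are in electronic energy in the gas phase. And for the remaining method, from B3LYP-D3(BJ)/def2-SVP to M06-2X/6-31G(d)//B3LYP-D3(BJ)/def2-SVP the barrier, counted from the separated molecules, rises by 4.4 kcal/mol; both barriers are in electronic energy in the gas phase.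

Where does the step lead? The step has a -63.1 kcal/mol reaction energy at B3LYP-D3(BJ)/def2-SVP in the gas phase, in electronic energy, between the minima at the two ends of the path. The pyranone end shows a -57.8 kcal/mol reaction energy at ωB97M-V/def2-TZVP//B3LYP-D3(BJ)/def2-SVP in the gas phase, in electronic energy, between the minima at the two ends of the path.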